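The bonds that have to be made and broken stand in the labelled reaction `[BH3-:9][NH3+:1].CC(C)(C)/[CH:4]=[N:3]/C>>[BH2:9][NH2:1].CC(C)(C)[CH2:4][NH:3]C`: N3-H1 and C4-H9 form, N1-H1 and B9-H9 break. As drawn, from left to right, this step is a transfer of two hydrogens from an amine borane to an imine. The amine borane `[BH3-:9][NH3+:1]` is drawn with a formal negative charge on B9 and a formal positive charge on N1, and each of these atoms bears three hydrogens. In the imine `C/[N:3]=[CH:4]/C(C)(C)C`, C4 is doubly bonded to N3 and bears one hydrogen and a tert-butyl group, while N3 bears a methyl group. H1 passes from nitrogen N1 to the imine nitrogen, and H9 passes from boron to the imine carbon. C4-N3 drops to a single bond. The products are `[BH2:9][NH2:1]`, drawn uncharged with two hydrogens on each of B9 and N1, and the amine `C[NH:3][CH2:4]C(C)(C)C`, where N3 carries the former H1, the methyl group and C4, and C4 carries the former H9, a second hydrogen and the tert-butyl group. Every barrier here is an electronic energy at B3LYP-D3(BJ)/def2-SVP; every structure stays as optimised in the gas phase; a solvent model changes the energy alone; as its zero a barrier has the separated molecules. This step's barrier is 4.8 kcal/mol in the gas phase and 10.4 kcal/mol in a conductor-like polarizable continuum model of toluene, a shift of +5.6 kcal/mol with the change of medium. Looking at all 117 counted steps of this class, the median of the shifts is +5.2 kcal/mol, and +3.7 kcal/mol to +6.1 kcal/mol is the span of eight in ten; this step is one of the counted; it lies within that span. Should a further step of the class come up, the class's rule gives that step's barrier in the conductor-like model of toluene as the one in the gas phase plus 5.2 kcal/mol; the margin that goes with the estimate is 1.5 kcal/mol, the farthest that the span runs from its median; no error of a continuum model is in that margin, only the spread of the shift. On the present step 4.8 kcal/mol plus 5.2 kcal/mol comes out at 10.0 kcal/mol; the barrier computed in the conductor-like model of toluene is 10.4 kcal/mol, a distance of 0.4 kcal/mol, inside the margin; with nothing added the gap would be 5.6 kcal/mol. B3LYP-D3(BJ)/def2-SVP puts this step's gas-phase barrier too low: on the same geometries ωB97M-V/def2-TZVP gives 11.9 kcal/mol.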